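This case begins with a forecaster who could see the structures, the bonds that change, the level and the medium, and who could see no number of the calculation. The step is drawn as `C/[CH:4]=[CH:6]/[CH:2]=[CH:7]/COC[CH:1]=[CH2:3]>>C[C@H:4]1[CH2:3][C@H:1]2COC[C@H:7]2[CH:2]=[CH:6]1`. The step drawn here, read from left to right, is an intramolecular Diels-Alder reaction.

The reactant `[CH2:3]=[CH:1]COC/[CH:7]=[CH:2]/[CH:6]=[CH:4]/C` carries a chain of four carbons, C4, C6, C2 and C7, with double bonds drawn at C6-C4 and C7-C2 and a methyl group on C4. Its other end is a vinyl group made up of C1 and C3. A methylene, an oxygen and a second methylene link C7 to C1. Two bonds form, C7-C1 and C4-C3. As drawn, C2-C6 rises to a double bond, while C7-C2, C6-C4 and C1-C3 drop to single bonds. The product `C[C@@H]1C=C[C@@H]2COC[C@@H]2C1` holds a six-membered carbon ring fused to a five-membered ring that contains the oxygen.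

The forecaster reasoned that neither reacting unit carried an activating group. It judged that the dienophile was a plain alkene and that the diene had only alkyl substituents. It thought the ether oxygen would act mainly as a flexible link. The forecaster argued that the barrier should be that of an unactivated reaction of this class. It expected closure of the tether and the methyl group on C4 to raise that barrier slightly. The forecaster reasoned that the tether would hold C7 close to C1, so that C7-C1 should be the shorter forming bond. It expected the longer forming bond to be C4-C3, between the methyl-bearing carbon and the free end of the vinyl group. The forecaster pictured both forming bonds as still long at the saddle point and the diene as only partly changed. It concluded that the transition state would be central.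

What the structures leave open, the calculation now supplies. For the energies, the level is ωB97M-V/def2-TZVP//B3LYP-D3(BJ)/def2-SVP in the gas phase, the energies are given in enthalpy and a barrier is counted from the minimum at the reactant end of the path, unless something else is named. The climb to the saddle point comes out as a 21.7 kcal/mol barrier above the minimum at the reactant end of the path, in enthalpy at ωB97M-V/def2-TZVP//B3LYP-D3(BJ)/def2-SVP in the gas phase. The blind forecast of 27.0 kcal/mol for the barrier in enthalpy above the minimum at the reactant end of the path at ωB97M-V/def2-TZVP//B3LYP-D3(BJ)/def2-SVP in the gas phase was 5.3 kcal/mol too high. Over the whole step the calculation has a reaction energy that comes to -39.7 kcal/mol between the minima at the two ends of the path, in enthalpy at ωB97M-V/def2-TZVP//B3LYP-D3(BJ)/def2-SVP in the gas phase.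

The optimised saddle point has a single imaginary frequency of 488i cm-1. C7-C1 makes up 46% of the stretching of the two forming bonds in the imaginary mode, and C4-C3 makes up 54% of the stretching of the two forming bonds in the imaginary mode.

Now the distances. C7 and C1 are the carbons that the tether links. The saddle point has a C7-C1 distance of 2.26 Å at the transition state, which compares with a C7-C1 distance of 1.55 Å at the product end of the path. The blind forecast of 2.12 Å for C7-C1 at the transition state was 0.14 Å too short, which counts as a hit. At the other end of the new ring stand C4 and C3, with a C4-C3 distance of 2.23 Å and a C4-C3 distance of 1.53 Å at the product end of the path. The blind forecast of 2.32 Å for C4-C3 at the transition state was 0.09 Å too long, which counts as a hit.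

One measure remains for the look of the saddle point. The charges are IAO charges and the bond orders are of Wiberg's kind, in the IAO basis, at B3LYP-D3(BJ)/def2-SVP. In this measure, the bond order of C7-C1 at the transition state, 0.33, and that of C4-C3, 0.37, are about the same. C7-C1 has covered 33% of the way to its product bond order at the transition state, and C4-C3 has covered 37% of the way to its product bond order. At the transition state, C4-C3 and C7-C1 are about equally far along, with a synchronicity of 0.94 at the transition state. In the four-carbon chain the saddle point has a bond order of 1.39 for C2-C6 at the transition state, a bond order of 1.48 for C7-C2 and a bond order of 1.46 for C6-C4. On the vinyl side it shows a bond order of 1.53 for C1-C3. Along the path the bonds change in one stage. The two forming bonds have made 35% of their change in bond order on average at the transition state. On where the transition state lies along the path, the blind forecast that the transition state would be central does not hold: this is an early transition state.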